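On seeing `FC(F)[C:8]1=[C:7](Cl)[CH2:3][N:6]=[N:1][CH2:4]1>>FC(F)[C:8]([C:7](Cl)=[CH2:3])=[CH2:4].[N:6]#[N:1]`, the forecaster thought of one event: a six-membered ring handing over its pair of nitrogens.

The step drawn here, read from left to right, is a retro-Diels-Alder loss of dinitrogen from a 3,6-dihydropyridazine to a diene.

It pays to read the drawing atom by atom. The ring holds six atoms. N1 and N6 are joined by a double bond, C3 sits on N6, C4 sits on N1, and the other two ring atoms, C7 and C8, share the ring's carbon-carbon double bond. C7 is joined to C3 and bears the chlorine. C8 is joined to C4 and bears the difluoromethyl group. C3 and C4 are both methylene carbons. Two bonds break, C3-N6 and C4-N1, so the ring opens and one molecule becomes two. C7-C8 drops to a single bond, while C3-C7 and C8-C4 each rise to a double bond, which leaves a diene with two methylene ends. N1-N6 ends up as the triple bond of dinitrogen. The chlorine and the difluoromethyl group stay on their carbons throughout the drawing.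

The forecaster reasoned that dinitrogen would be an exceptionally stable fragment to release and that the conjugated diene would add to the gain. It concluded that so strong a drive would place the transition state early, with the nitrogen-nitrogen bond only partly contracted. The forecaster expected C3-N6 and C4-N1 to stretch to a similar extent, and it pictured both as already long at that point. The forecaster judged the chloro group and the difluoromethyl group to be mildly electron-withdrawing, and it expected them to lower the barrier slightly against the bare ring. Both sigma bonds would still have to break before the gain was felt, and the forecaster reasoned that this cost would set the height of the barrier.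

Now to the computed path. From the ring to the two fragments, the path runs in one stage.

Take the bond at C3. The calculation has C3-N6 at 1.50 Å at the reactant end of the path and C3-N6 at 1.91 Å at the transition state. The forecast of 2.12 Å for C3-N6 came out 0.21 Å too long.

Now the bond at C4. Here the optimised structures have C4-N1 at 1.49 Å at the reactant end of the path and C4-N1 at 1.77 Å at the transition state. The forecast of 2.16 Å for C4-N1 came out 0.39 Å too long.

Lengths are one measure of these bonds, and bonding is another. Bond orders are Wiberg bond orders in the IAO basis and charges are IAO charges, at B3LYP-D3(BJ)/def2-SVP. The two bonds that break show C3-N6 with a bond order of 0.53 at the transition state and C4-N1 with a bond order of 0.62. The carbon frame has C3-C7 with a bond order of 1.32, C8-C4 with a bond order of 1.24 and C7-C8 with a bond order of 1.47. Between the two nitrogens stands N1-N6 with a bond order of 2.38. In terms of progress, C3-N6 stands at 44% of its change in bond order, and C4-N1 stands at 37% of its change in bond order. On average the two breaking bonds stand at 40% of their change in bond order. The blind forecast that the transition state would be early does not hold: this is a central transition state.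

That leaves the energy of the step. Barriers are counted from the minimum at the reactant end of the path; unless something else is named they are given in free energy (harmonic, 1 atm), in the gas phase, at ωB97X-D/def2-TZVP//B3LYP-D3(BJ)/def2-SVP. Over the whole step the computed figure is a reaction energy of -40.5 kcal/mol in free energy (harmonic, 1 atm) between the minima at the two ends of the path at ωB97X-D/def2-TZVP//B3LYP-D3(BJ)/def2-SVP in the gas phase. For the height of the path, the calculation yields a barrier in free energy (harmonic, 1 atm) above the minimum at the reactant end of the path at ωB97X-D/def2-TZVP//B3LYP-D3(BJ)/def2-SVP in the gas phase that comes to 13.0 kcal/mol. The blind forecast of 32.0 kcal/mol for the barrier in free energy (harmonic, 1 atm) above the minimum at the reactant end of the path at ωB97X-D/def2-TZVP//B3LYP-D3(BJ)/def2-SVP in the gas phase came out 19.0 kcal/mol too high.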